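What sits on the reacting atoms, straight off the drawing: `COC(=O)[c:1]1c(=O)o[cH:2][cH:9][cH:8]1.CS[C:5](C)=[CH2:4]>>COC(=O)[C@:1]12C(=O)O[C@H:2]([CH:9]=[CH:8]1)[C@@:5](C)(SC)[CH2:4]2`. The step drawn here, read from left to right, is a Diels-Alder reaction of a 2-pyrone with an alkene.

Left side, the pyrone: a six-membered ring of five carbons and one oxygen, with a ring carbonyl carbon bonded to that oxygen. C1 is bonded to the ring carbonyl carbon and carries the methyl ester group, which puts two carbonyl groups right next to this reacting atom. C2, the other reacting atom of the ring, is bonded to the ring oxygen and carries one hydrogen. C8 and C9 lie between C1 and C2 on the other path round the ring, with one hydrogen each. The alkene partner is small: C5 carries a methyl group and a methylthio group, with the sulfur bonded directly to C5, and C4 is a methylene end with two hydrogens.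

Right side: one bridged bicyclic molecule. Two bonds form, C1-C4 and C2-C5. C4-C5 drops to a single bond. C1-C8 and C9-C2 each drop to a single bond, and C8-C9 rises to a double bond. C1 and C2 are now the bridgeheads, linked by three bridges of two atoms each: ring carbonyl carbon and ring oxygen, then C8 and C9, then C4 and C5. C1 has four carbon neighbours. C5 has three carbon neighbours and the sulfur. The drawing fixes the configuration at C1, C2 and C5.

One set of geometries, optimised at B3LYP-D3(BJ)/def2-SVP, serves both levels; all energies are electronic energies in the gas phase; a reaction energy is the difference between the separate, relaxed molecules of the two sides. This step's reaction energy is -9.5 kcal/mol at B3LYP/def2-SVP and -22.5 kcal/mol at B3LYP-D3(BJ)/def2-SVP: the reaction energy shifts by -13.0 kcal/mol. In this class, with 317 steps counted, the median shift is -10.4 kcal/mol, with eight of ten between -12.2 kcal/mol and -8.8 kcal/mol; this step is among those counted and lies under that span. On a further step of the class, its reaction energy at B3LYP/def2-SVP less 10.4 kcal/mol stands for the one at B3LYP-D3(BJ)/def2-SVP, give or take 1.8 kcal/mol (how far that span reaches from its median); the margin tells how well the one level can stand in for the other in this class, not how accurate either is. This step by the rule: -9.5 kcal/mol less 10.4 kcal/mol comes to -19.9 kcal/mol; at B3LYP-D3(BJ)/def2-SVP the calculation gives -22.5 kcal/mol; the difference, 2.6 kcal/mol, is outside the margin.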